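`O=[C:5]([N:2]=[N+:9]=[N-:4])[c:1]1ccccn1>>[N:4]#[N:9].O=[C:5]=[N:2][c:1]1ccccn1`

`N#Cc1cc[c:1]([C:5](=O)[N:2]=[N+:9]=[N-:4])cc1>>N#Cc1cc[c:1]([N:2]=[C:5]=O)cc1.[N:9]#[N:4]`

The two reactions shown share their class: either one, taken from left to right as drawn, is a Curtius rearrangement.

Both reactions, the 2-pyridyl member and the 4-cyanophenyl member, have a single acyl azide on the left-hand side and two molecules on the right-hand side: an isocyanate and dinitrogen. On the left-hand side, the carbonyl carbon C5 carries the ring through C1 and the azide chain through N2, with N9 and N4 beyond it. The bond changes are the same for both members. The right-hand side has a new bond, C1-N2, so the ring stands on nitrogen there. C1-C5 is gone, and so is N2-N9, which frees N9 and N4 as dinitrogen. C5-N2 rises to a double bond. N9-N4 is drawn double on the left-hand side and triple on the right-hand side.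

The one thing changed between the members is the ring group. On the left-hand side it stands on C5, on the right-hand side on N2, and in both places its atom C1 is one whose bonds change. In the 2-pyridyl member, the ring nitrogen stands one ring bond from C1. In the 4-cyanophenyl member, every ring atom is carbon, and the cyano group stands three ring bonds from C1.

Both reaction energies are defined alike: the difference between the separate, relaxed molecules of the two sides, with the left-hand side subtracted; the structures of reactants and products were optimised once, in the gas phase, and both media use them; lower means further towards the negative; at 1.0 kcal/mol or less apart, two reaction energies are too close to call; the level B3LYP-D3(BJ)/def2-SVP and electronic energy are common to the four reaction energies.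

The 2-pyridyl member's reaction energy in the gas phase amounts to -50.2 kcal/mol, the 4-cyanophenyl member's to -45.1 kcal/mol; the 2-pyridyl member's reaction energy is the lower of the two, by 5.1 kcal/mol.

Taken in a conductor-like polarizable continuum model of acetonitrile, the reaction energy is -47.8 kcal/mol in the 2-pyridyl member's case and -45.0 kcal/mol in the 4-cyanophenyl member's: the 2-pyridyl member is lower in reaction energy by 2.8 kcal/mol.

The difference, the 4-cyanophenyl member's reaction energy less the 2-pyridyl member's, is itself a reaction energy: that of a formal exchange, the 4-cyanophenyl member's reaction run forwards and the 2-pyridyl member's run backwards.

On going from the gas phase to the conductor-like model of acetonitrile the reaction energy of the 2-pyridyl member shifts by +2.4 kcal/mol, the one of the 4-cyanophenyl member by +0.1 kcal/mol; that takes the difference from +5.1 kcal/mol to +2.8 kcal/mol: a change of 2.3 kcal/mol.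

Within the class (297 counted pairs from 203 reactions), signs aside, the median is 0.6 kcal/mol for a reaction energy's shift and 0.4 kcal/mol for a difference's change, and 0.9 kcal/mol bounds the change in eight pairs out of ten; for the 148 pairs that can be ranked in the gas phase, the ranking in the conductor-like model of acetonitrile is the same in 124, reversed in none and too close to call in 24; the pairs counted for the class include this pair.

If a pair is a new one of this class, carry the difference in the gas phase over unchanged; eight times out of ten the difference in the conductor-like model of acetonitrile lies within 0.9 kcal/mol of that; the lower member stays the lower in 124 of 148 pairs that can be ranked; a difference changes by 0.4 kcal/mol in the median, a reaction energy on its own shifts by 0.6 kcal/mol: more, though not twice as much; agreement between the two settings is counted; the accuracy of the continuum model is a separate matter.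

In this pair the difference changes by 2.3 kcal/mol, outside the rule's 0.9 kcal/mol; in the gas phase as in the conductor-like model of acetonitrile, the lower reaction energy belongs to the 2-pyridyl member.

How often such an estimate holds was counted on some computed cases of the class; for further cases it may hold less often.

On the same geometries the more reliable ωB97M-V/def2-TZVP gives gas-phase reaction energies of -59.9 kcal/mol for the 2-pyridyl member and -54.0 kcal/mol for the 4-cyanophenyl member.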